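Bonds to make and bonds to break: you read them off by their atom labels in `C[CH:2]([CH:5]=O)[C:8](=O)[CH2:6]N>>C[CH:2]=[C:8]=O.N[CH2:6][CH:5]=O`. A class means here the same pattern of bonds that form, break or change their order, between the same elements; its members are steps of two public data sets, computed anew. What do you start from? The reactant `C[CH:2]([CH:5]=O)[C:8](=O)[CH2:6]N` is one open molecule with an aldehyde and a ketone in it, and its chain of four carbons runs C5, C2, C8, C6. C5 is the aldehyde carbon, bearing one hydrogen and a doubly bonded oxygen. C2 stands between the two carbonyl groups and bears one hydrogen and the methyl group. C8 is the ketone carbon, joined to C2 and to C6. C6 is a methylene carbon that carries the amino group.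

Now, which bonds change? C2-C5 breaks, and C6-C8 breaks as well; both are carbon-carbon single bonds of the chain. C6-C5 forms, joining the two ends of that chain. C2-C8 rises to a double bond. Does any hydrogen change its carbon? You can check that on the drawing: each carbon keeps the hydrogens it has, and the amino nitrogen stands on none of the bonds that change. How are the reacting atoms arranged at the saddle point? There, C2, C5, C6 and C8 form a ring of four atoms.

And what comes out? Two molecules. One is the ketene `C[CH:2]=[C:8]=O`, where C8 is now doubly bonded to both C2 and its oxygen. The other is `N[CH2:6][CH:5]=O`, where the aldehyde carbon C5 now sits on C6.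

Barriers from the minimum at the reactant end of the path, in electronic energy, in the gas phase, on geometries optimised at B3LYP-D3(BJ)/def2-SVP. This step's barrier reads 81.5 kcal/mol at B3LYP/def2-SVP and 81.9 kcal/mol at B3LYP-D3(BJ)/def2-SVP, a move by +0.4 kcal/mol. That move has a median of -0.5 kcal/mol in its class (413 steps computed alike) and runs from -1.3 kcal/mol to +0.1 kcal/mol in eight of ten: this step lies over the upper end of that span. Between B3LYP/def2-SVP and B3LYP-D3(BJ)/def2-SVP the class's median move is small, -0.5 kcal/mol: on a next step of this class computed alike it is the allowance that counts: 0.8 kcal/mol around the barrier at B3LYP/def2-SVP with the median added, as in eight of ten or more of these steps. This step's own sum, 81.0 kcal/mol, misses its barrier at B3LYP-D3(BJ)/def2-SVP by 0.9 kcal/mol: more than the allowance; taken as it is, the barrier at B3LYP/def2-SVP misses that at B3LYP-D3(BJ)/def2-SVP by 0.4 kcal/mol; this step is itself among the 413 steps counted.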